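`[N-:9]=[N+:6]=[O:4].C[C:7]#[C:8]c1ccc(Br)cc1`

Notes to self, for when I come back to this. The ring to keep in view has five atoms: O4, N6, N9, C8 and C7. Here is the reaction as drawn, with labels on the reacting atoms: `[N-:9]=[N+:6]=[O:4].C[C:7]#[C:8]c1ccc(Br)cc1>>C[c:7]1[o:4][n:6][n:9][c:8]1-c1ccc(Br)cc1`. As drawn, from left to right, this step is a 1,3-dipolar cycloaddition of nitrous oxide to an alkyne.

Go through the left side atom by atom. In `[N-:9]=[N+:6]=[O:4]` the chain runs N9, N6, O4, with N6 in the middle. N6 carries a formal plus charge, N9 a formal minus charge, and O4 no formal charge. In `C[C:7]#[C:8]c1ccc(Br)cc1` the triple bond joins C7 and C8. C7 carries the methyl group, and C8 carries the bromophenyl ring.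

Now the right side. The two ends of the chain meet the two ends of the triple bond: O4 is joined to C7, and N9 is joined to C8. Two bonds form, O4-C7 and N9-C8. No atom leaves, and all of them are still there in `C[c:7]1[o:4][n:6][n:9][c:8]1-c1ccc(Br)cc1`. In that ring O4 stands between N6 and C7, and N9 stands between N6 and C8. N6 is bonded to both O4 and N9 on both sides of the drawing. C7-C8, drawn triple on the left, is a ring bond on the right, and so are O4-N6 and N6-N9. The methyl group stays on C7, and the bromophenyl ring stays on C8.

The drawings leave open how the energy and the bond lengths run between the two sides. Two conventions, to write down once. For everything below, unless the sentence names something else, read every energy as electronic energy at B3LYP-D3(BJ)/def2-SVP in the gas phase and every barrier as measured from the complex of the two partners. Also, the bond orders are of Wiberg's kind, in the IAO basis.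

Look at O4 and C7, then N9 and C8: once 24% of the stretch of the path in which the bonds change lies behind, the electronic energy at B3LYP-D3(BJ)/def2-SVP in the gas phase has come to 28.3 kcal/mol above the complex of the two partners; O4-C7 measures 2.23 Å (bond order 0.19), N9-C8 measures 2.15 Å (0.26).

Where does the transition state lie? 32% of the stretch of the path in which the bonds change lies before the transition state.

How high is that transition state? The calculation gives a barrier that comes to 29.0 kcal/mol in electronic energy above the complex of the two partners at B3LYP-D3(BJ)/def2-SVP in the gas phase. Beside it stands a barrier that comes to 32.7 kcal/mol in electronic energy above the complex of the two partners at ωB97M-V/def2-TZVP//B3LYP-D3(BJ)/def2-SVP in the gas phase.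

How far has bond making come at the transition state? At the transition state the two forming bonds stand, on average, at 26% of their change in bond order; under 40% counts as early and over 60% as late, so it is early; the per cent of the stretch measures something else, the place on the way. The path has a single stage.

Now O4-C7 and N9-C8 once more: once 99% of the stretch of the path in which the bonds change lies behind, the electronic energy at B3LYP-D3(BJ)/def2-SVP in the gas phase has come to 29.7 kcal/mol below the complex of the two partners; O4-C7 measures 1.40 Å (bond order 1.09), N9-C8 measures 1.43 Å (1.17). At 99% of that stretch the path is not yet at its end: the energy there lies 10.0 kcal/mol above the minimum at the product end of the path. The step has a reaction energy of -39.7 kcal/mol in electronic energy between the minima at the two ends of the path at B3LYP-D3(BJ)/def2-SVP in the gas phase.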